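The bonds that have to change in `C[C@@H:5]1[O:9][CH:1]=[C:4]1C(=O)C(F)(F)F>>C/[CH:5]=[C:4](\C(=O)C(F)(F)F)[CH:1]=[O:9]` are O9-C5, O9-C1, C4-C5 and C1-C4. O9-C5 breaks, O9-C1 rises to a double bond, C4-C5 rises to a double bond, and C1-C4 drops to a single bond. As drawn, from left to right, this step is a four-electron ring opening of a 2H-oxete. The reactant is a four-membered ring with one oxygen in it. The methyl group stands on C5, the trifluoroacetyl group stands on C4, and C1 carries a hydrogen.

Several things have to be known here, and the drawing settles none of them. Do all these changes share a single passage, or does the path pause on the way? The path runs in one stage. Is the structure at the top a true saddle point? The optimised geometry has a single imaginary frequency of 473i cm-1.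

Bond orders and charges will be needed next: the charges are IAO charges and the bond orders are of Wiberg's kind, in the IAO basis, at B3LYP-D3(BJ)/def2-SVP. How much has the breaking bond stretched? The calculation takes it from O9-C5 at 1.50 Å at the reactant end of the path to O9-C5 at 2.03 Å at the transition state. A length alone leaves the electrons out of the account, so what do the bond orders say? The breaking bond shows an O9-C5 bond order of 0.46, and O9-C5 has covered 51% of the way to its product bond order. The other three bonds show an O9-C1 bond order of 1.50, a C4-C5 bond order of 1.17 and a C1-C4 bond order of 1.34. Where, then, does this structure lie between reactant and product? The saddle point is central.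

Which end of the breaking bond takes up electrons? The oxygen comes first: the calculation has O9 with a charge of -0.33 e at the reactant end of the path and O9 with a charge of -0.39 e at the transition state. For the carbon, the values are C5 with a charge of 0.13 e at the reactant end of the path and C5 with a charge of 0.15 e at the transition state.

Only the energies remain open. The level is ωB97X-D/def2-TZVP//B3LYP-D3(BJ)/def2-SVP in the gas phase and the energies are given in electronic energy, unless something else is named; a barrier is counted from the minimum at the reactant end of the path. How high is the climb? The computed profile has a barrier in electronic energy above the minimum at the reactant end of the path at ωB97X-D/def2-TZVP//B3LYP-D3(BJ)/def2-SVP in the gas phase that comes to 22.7 kcal/mol. And where does the step end? It ends with a -13.8 kcal/mol reaction energy in electronic energy between the minima at the two ends of the path at ωB97X-D/def2-TZVP//B3LYP-D3(BJ)/def2-SVP in the gas phase.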